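On seeing `CC=O` and `COC#N` side by side, the forecaster pictured the carbonyl group inserting itself into the bond between the methoxy oxygen and the cyanate carbon. The bookkeeping can be read off the drawn reaction, `C[CH:1]=[O:2].C[O:9][C:4]#N>>C[O:9][CH:1](C)[O:2][C:4]#N`. Between reactants and product, C1-O9 forms, O2-C4 forms and O9-C4 breaks, while C1-O2 drops to a single bond. The four reacting atoms C1, O2, C4 and O9 make up a ring of four at the saddle point, and the product side is one molecule, `COC(C)OC#N`.

The forecaster reasoned that the methoxy oxygen would attack the carbonyl carbon through its lone pairs. It reasoned that the carbonyl oxygen would add to the cyanate carbon, which it thought to be strongly electrophilic between an oxygen and the cyano nitrogen. The forecaster argued that a small ring of this kind would give poor orbital overlap. It thought that the bond to be broken would be short and strong in the reactant, so a high barrier was expected. The forecaster judged that the exchange of a carbonyl pi bond and one sigma bond for two sigma bonds should leave the energy balance close to even or mildly on the product's side. It concluded that the transition state should therefore be central, and it expected both O2-C4 and O9-C4 to be markedly stretched there.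

The geometry comes first. At the saddle point the calculation gives lengths of 1.72 Å for C1-O9 and 1.65 Å for O2-C4 and 1.47 Å for O9-C4 at the transition state. On the forming and the breaking bond at C4: O2-C4 at the transition state, 1.65 Å, is longer than O9-C4, 1.47 Å. To say what these distances mean for the bonding, a convention is needed: charges are IAO charges and bond orders are Wiberg bond orders in the IAO basis, at B3LYP-D3(BJ)/def2-SVP on the data set's geometries. On that footing the calculation gives a C1-O9 bond order of 0.54 at the transition state, an O2-C4 bond order of 0.55 and an O9-C4 bond order of 0.77. The carbonyl bond shows a C1-O2 bond order of 1.20. Expressed as shares of each bond's own change, C1-O9 stands at 52% of its change in bond order, and O2-C4 stands at 46% of its change in bond order. For the breaking bond, O9-C4 stands at 34% of its change in bond order. Across the ring, on average the three forming and breaking bonds stand at 44% of their change in bond order. The charges in the ring alternate in sign: the calculation finds C1 with a charge of 0.31 e and O2 with a charge of -0.43 e, then C4 with a charge of 0.29 e and O9 with a charge of -0.24 e.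

The question of height needs its own convention: barriers are counted from the separate reactants, each as the data set optimised it on its own; unless something else is named they are given in electronic energy, in the gas phase, at B3LYP-D3/TZVP. The saddle point and the energies, at B3LYP-D3/TZVP, come from the RGD1 data set, which assigned the saddle point to this reaction with a trained classifier and reports no path followed from it at a DFT level; ours, on the data set's geometries, are the bond orders and charges, at B3LYP-D3(BJ)/def2-SVP. What is shown, then, is a set of stationary structures and their energies. For the forward direction the calculation gives a barrier of 51.5 kcal/mol in electronic energy at B3LYP-D3/TZVP in the gas phase (above the separate reactants, each as the data set optimised it on its own). The balance between the two sides is a reaction energy of -10.5 kcal/mol in electronic energy at B3LYP-D3/TZVP in the gas phase (between the molecules of the two sides, each as the data set optimised it on its own). For the back reaction the calculation gives a reverse barrier in electronic energy at B3LYP-D3/TZVP in the gas phase (above the product as the data set optimised it on its own) that comes to 62.0 kcal/mol.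

The forecast can now be set against these values, item by item. On the height of the saddle point: the blind forecast of 40.0 kcal/mol for the barrier in electronic energy at B3LYP-D3/TZVP in the gas phase (above the separate reactants, each as the data set optimised it on its own) lies 11.5 kcal/mol under the calculated value. On the bond from the carbonyl oxygen to the cyanate carbon: the blind forecast of 1.85 Å for O2-C4 at the transition state is 0.20 Å longer than the calculated value. On the bond from the methoxy oxygen to the same carbon: the forecast of 1.80 Å for O9-C4 is 0.33 Å longer than the calculated value. On the character of the saddle point: the blind forecast that the transition state would be central holds: this is a central transition state.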